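Which bonds have to be made and broken in `CC[C:3]1=[CH:7][CH:5]=[CH:1]C1.N#C[C:6]#[C:4]C#N>>CC[C@@:3]12C[C@@H:1]([CH:5]=[CH:7]1)[C:4](C#N)=[C:6]2C#N`, and what is each molecule on the two sides?

The step drawn here, read from left to right, is a Diels-Alder reaction with an alkyne as the dienophile. Two new bonds have to be made, C3-C6 and C1-C4, and no bond breaks outright. The left side holds two molecules. One is a five-membered carbon ring with double bonds at C3-C7 and C5-C1, and a methylene carbon closes the ring between C3 and C1. An ethyl group sits on C3, while C1, C5 and C7 carry one hydrogen each. The other molecule is the alkyne: C6 and C4 are joined by a triple bond, and each of them bears one cyano group. The right side holds a single bicyclic molecule. In it, C3-C7 drops to a single bond, C5-C1 drops to a single bond, C7-C5 rises to a double bond, and C6-C4 drops to a double bond. The atoms C3, C6, C4, C1, C5 and C7 make up a six-membered ring, and the methylene carbon spans that ring between C3 and C1. C3 is now bonded to four carbons: that of the ethyl group, the methylene carbon, C7 and C6.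

The comparison is of electronic energies in the gas phase; reaction energies are differences between the separate, relaxed molecules of the two sides; both levels are run on one set of geometries, from B3LYP-D3(BJ)/def2-SVP. This step's reaction energy reads -40.6 kcal/mol at B3LYP-D3(BJ)/def2-SVP and -35.7 kcal/mol at B3LYP-D3(BJ)/def2-TZVP; the shift is +4.9 kcal/mol. Over 121 counted steps of this class, the median shift is +5.7 kcal/mol and eight of ten fall between +4.9 kcal/mol and +8.3 kcal/mol; this step, one of those counted, lies at the lower end of that span. With a further step of this class in hand, the reaction energy at B3LYP-D3(BJ)/def2-TZVP is estimated as the one at B3LYP-D3(BJ)/def2-SVP plus 5.7 kcal/mol; the margin is 2.6 kcal/mol, as far as that span reaches from the median; what the margin covers is the shift's spread among the counted steps, not the error of either level. This step by the rule: -40.6 kcal/mol plus 5.7 kcal/mol comes to -34.9 kcal/mol; the value computed at B3LYP-D3(BJ)/def2-TZVP is -35.7 kcal/mol; the difference, 0.8 kcal/mol, is inside the margin. This step's reaction energy is better taken from ωB97M-V/def2-TZVP, which on the same geometries gives -46.0 kcal/mol.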